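Every bond and every stereocentre stays in place across this step, and start and end share the same drawing: `O=C(O)[C@@H](CC1CCC1)N1C[C@H](c2cccc(F)c2)[C@@H]([CH2:8][N:7]2[CH2:4][CH2:3][CH:2]([c:6]3ncc4ccccn43)[CH2:1][CH2:5]2)C1`. What happens here is a piperidine ring leaving its chair. The folding ring runs N7-C4-C3-C2-C1-C5 and closes back on N7. C2, flanked by C3 and C1, carries C6, a carbon of the fused bicycle of imidazole and pyridine. N7, flanked by C4 and C5, carries C8, a methylene group bound to a pyrrolidine ring. That pyrrolidine also holds a fluorophenyl group, and its nitrogen bears a carbon with a carboxylic acid and a cyclobutylmethyl arm. The drawing leaves several questions open. How do C6 and C8 stand on the ring at the start? What form does the ring reach at the end? How does its pucker move along the path, and what happens at N7 at the top? What does the passage cost in energy? C6 on C2 is axial and C8 on N7 is equatorial in the starting chair. The ring starts as a chair and ends as a boat-like form. The total pucker of the ring moves from 0.57 Å through 0.61 Å at the top to 0.72 Å. The angle sum at N7 moves from about 335° through 350° at the top to about 335°. Read each energy as a gas-phase electronic energy and each barrier as the height above the first minimum. The neural network potential OrbMol v2 was trained to reproduce ωB97M-V/def2-TZVPD; only one starting conformer was followed. In the chair the ring faces a barrier of 11.2 kcal/mol. The boat-like form has a barrier of 4.0 kcal/mol for the way back. Counted from the start, the final form is 7.2 kcal/mol higher. Other ways out of this chair, and the other chair, were not computed.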